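`c1coc([C:8]2=[CH:4][CH2:3][CH2:11][CH:6]=[CH:10]2)c1.N#C/[CH:13]=[CH:9]\C#N`

Two bonds have to be made here, H3-C13 and H11-C9, and two have to be broken, H3-C3 and C11-H11, in `c1coc([C:8]2=[CH:4][CH2:3][CH2:11][CH:6]=[CH:10]2)c1.N#C/[CH:13]=[CH:9]\C#N>>c1coc(-[c:8]2[cH:10][cH:6][cH:11][cH:3][cH:4]2)c1.N#C[CH2:13][CH2:9]C#N`. As drawn, from left to right, this step is a transfer of two hydrogens from a dihydroarene to an alkene, drawn as one step.

Read it as you would any scheme on a whiteboard. The starting ring, `[CH:6]1=[CH:10][C:8](c2ccco2)=[CH:4][CH2:3][CH2:11]1`, has six carbons. C8 carries the furan ring and is drawn double to C4, and C6 is drawn double to C10. That leaves C3 and C11 as the two saturated ring carbons, and they are neighbours. H3 sits on C3 and H11 sits on C11, so the two hydrogens that must leave stand on adjacent atoms. The other partner, `N#C/[CH:13]=[CH:9]\C#N`, is a two-carbon alkene, C13 doubly bonded to C9, with one cyano group on each carbon. H3 goes to C13 and H11 goes to C9. C13-C9 drops to a single bond, and that partner comes out as `N#CCCC#N`. The ring comes out as a benzene ring with the furan ring still on C8, `[cH:11]1[cH:6][cH:10][c:8](-c2ccco2)[cH:4][cH:3]1`. C3-C11 gains double-bond character. What the drawing leaves open is the timing of the two transfers and the height of the climb.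

For what comes next, the level is B3LYP-D3(BJ)/def2-SVP in the gas phase and the energies are given in electronic energy, unless something else is named; a barrier is counted from the complex of the two partners. Bond orders are Wiberg bond orders in the IAO basis and charges are IAO charges.

Take H3 on C3 and H11 on C11, and read their distances to C13 and C9. In the calculation, at 3% of the stretch of the path in which the bonds change the electronic energy at B3LYP-D3(BJ)/def2-SVP in the gas phase is 12.9 kcal/mol above the complex of the two partners, with H3-C13 at 1.94 Å (bond order 0.06), H11-C9 at 2.09 Å (0.04), H3-C3 at 1.11 Å (0.87), C11-H11 at 1.11 Å (0.90).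

Where does the transition state lie? The transition state lies at 45% of the stretch of the path in which the bonds change. How high is the climb to it? The calculation gives a barrier of 26.6 kcal/mol in electronic energy above the complex of the two partners at B3LYP-D3(BJ)/def2-SVP in the gas phase. Beside it stands a barrier of 36.8 kcal/mol in electronic energy above the complex of the two partners at ωB97M-V/def2-TZVP//B3LYP-D3(BJ)/def2-SVP in the gas phase.

How far have the bonds come at that point? Judged by how far the bond changes have come at the transition state, 37% on average (under 40% early, over 60% late), the transition state is early; the per cent of the stretch says where it lies on the way, which is another measure. Which of the two new bonds has come further there? At the transition state, H11-C9 is less advanced than H3-C13. And which of the two old bonds? H3-C3 is further along than C11-H11 at the transition state.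

Do the four bonds change together or one after the other? Along the path H11-C9 lags behind H3-C13, and along the path C11-H11 lags behind H3-C3. For the hydrogen H3, H3-C3 reaches half of its change at 44% of the stretch of the path in which the bonds change, and H3-C13 reaches half of its change at 45% of that stretch. For the hydrogen H11, C11-H11 reaches half of its change at 62% of that stretch, and H11-C9 reaches half of its change at 64% of that stretch. The path runs in one stage.

Now look at H3-C3 and C11-H11 once more. At 51% of the stretch of the path in which the bonds change the electronic energy at B3LYP-D3(BJ)/def2-SVP in the gas phase is 25.2 kcal/mol above the complex of the two partners, with H3-C13 at 1.23 Å (bond order 0.62), H11-C9 at 1.72 Å (0.23), H3-C3 at 1.53 Å (0.28), C11-H11 at 1.22 Å (0.67). The point at 51% of that stretch is not the path's end: its energy stands 64.2 kcal/mol above the minimum at the product end of the path. The step has a reaction energy in electronic energy between the minima at the two ends of the path at B3LYP-D3(BJ)/def2-SVP in the gas phase that comes to -39.0 kcal/mol.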